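`CS[C:4](=[S:8])[O:6][CH2:2][CH2:5]C[Si](C)(C)C`

Notes for later on one step, groups on the reacting atoms to start. On C4 of the reactant `CS[C:4](=[S:8])[O:6][CH2:2][CH2:5]C[Si](C)(C)C` sit the thiocarbonyl sulfur S8, a methylthio group and O6; O6 links C4 to the methylene carbon C2, and next to C2 stands C5, which bears H5, a second hydrogen and a trimethylsilylmethyl group. The whole step as drawn: `CS[C:4](=[S:8])[O:6][CH2:2][CH2:5]C[Si](C)(C)C>>CS[C:4]([SH:8])=[O:6].C[Si](C)(C)C[CH:5]=[CH2:2]`. The step drawn here, read from left to right, is a Chugaev elimination. The left side is one molecule, a xanthate ester whose chain goes from O6 through C2 and C5 to the methylene carbon on silicon. The right side has two molecules. `CS[C:4]([SH:8])=[O:6]` is the methyl ester of a dithiocarbonic acid: C4 bears O6 as a carbonyl oxygen, S8 as a thiol sulfur carrying the former H5, and the methylthio group. `C[Si](C)(C)C[CH:5]=[CH2:2]` is allyltrimethylsilane, with C5 and C2 as its alkene carbons and C2 as the methylene end. New on the product side is H5-S8, and H5-C5 and C2-O6 are gone: H5 passes from C5 to S8. C5-C2 rises to a double bond, O6-C4 rises to a double bond, and C4-S8 drops to a single bond. At the transition state H5, S8, C4, O6, C2 and C5 form a ring of six atoms. A reaction energy is the difference between the separate, relaxed molecules of the two sides; the energies are electronic, in the gas phase; the geometries come from B3LYP-D3(BJ)/def2-SVP and stay the same at both levels. This step's reaction energy reads 14.4 kcal/mol at B3LYP-D3(BJ)/def2-SVP and 8.4 kcal/mol at B3LYP-D3(BJ)/def2-TZVP: the reaction energy shifts by -6.0 kcal/mol. For this class (224 counted steps), the median shift is -6.0 kcal/mol and eight of ten fall between -7.4 kcal/mol and -5.0 kcal/mol; among those counted, this step lies inside that span. For a further step of this class, the estimate of the reaction energy at B3LYP-D3(BJ)/def2-TZVP is the value at B3LYP-D3(BJ)/def2-SVP less 6.0 kcal/mol, give or take 1.4 kcal/mol, as far as that span reaches from the median; what the margin covers is the shift's spread among the counted steps, not the error of either level. Worked on this step, 14.4 kcal/mol less 6.0 kcal/mol makes 8.4 kcal/mol: the value at B3LYP-D3(BJ)/def2-TZVP, to the tenth; the rule aside, 6.0 kcal/mol separates the value at B3LYP-D3(BJ)/def2-SVP from the value at B3LYP-D3(BJ)/def2-TZVP.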